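In `C[S@@:2](=O)[O:4][CH2:6][C:1]#[C:8]c1cccc(F)c1>>C[S@@:2](=O)(=[O:4])[C:8](c1cccc(F)c1)=[C:1]=[CH2:6]`, C8-S2 forms. In the same step, C6-O4 breaks. The step drawn here, read from left to right, is a [2,3] rearrangement of a propargyl sulfinate to an allenyl sulfone. In the reactant `C[S@@:2](=O)[O:4][CH2:6][C:1]#[C:8]c1cccc(F)c1`, S2 bears a methyl group and a doubly bonded oxygen, and a single bond joins it to O4. O4 links S2 to the methylene carbon C6. C6 is attached to the alkyne carbon C1, and C1 is triply bonded to C8, which carries a phenyl ring with fluorine meta to the point of attachment. In the product `[CH2:6]=[C:1]=[C:8](c1cccc(F)c1)[S:2](C)(=O)=[O:4]`, C8 is joined to S2, to the fluorinated aryl ring and to C1. S2 has three neighbours in the reactant and four in the product, where they are the methyl carbon, C8 and two doubly bonded oxygens, one of them O4. O4-S2 is drawn single in the reactant and double in the product. C1-C6 is likewise single in the reactant and double in the product, while C8-C1 is triple in the reactant and double in the product, and C1 in the product stands between two double bonds. At the saddle point the reacting atoms S2, O4, C6, C1 and C8 form a ring of five atoms. The geometries are those optimised in the gas phase, and a solvent model enters by single-point energies on them; as its zero a barrier has the reactant at its lowest located minimum; all barriers rest on electronic energies from B3LYP-D3(BJ)/def2-SVP. The barrier of this step is 33.5 kcal/mol in the gas phase, 32.1 kcal/mol in a conductor-like polarizable continuum model of toluene, a shift of -1.4 kcal/mol with the change of medium. With 79 steps of this class counted, the median of the shifts is -1.0 kcal/mol, and -1.6 kcal/mol to -0.7 kcal/mol is the span of eight in ten; this step, itself counted, lies within that span. If a further step of this class is in question, the estimate of the barrier in the conductor-like model of toluene is the value in the gas phase less 1.0 kcal/mol; that estimate has a margin of 0.6 kcal/mol, the farthest that the span runs from its median; the margin speaks of the shift alone and leaves open whether the continuum model is right; the margin of this class is larger than half of its median shift (0.6 kcal/mol against 1.0 kcal/mol): in eight of ten counted steps the barrier shifts the same way, by -1.6 kcal/mol at one end and -0.7 kcal/mol at the other. Worked through for this step, 33.5 kcal/mol less 1.0 kcal/mol equals 32.5 kcal/mol; in the conductor-like model of toluene the calculation finds 32.1 kcal/mol, and that leaves 0.4 kcal/mol, inside the margin; had nothing been taken off, 1.4 kcal/mol would lie between the two. A basis as small as def2-SVP describes oxidised sulfur poorly. B3LYP-D3(BJ)/def2-SVP puts this step's gas-phase barrier too high: on the same geometries ωB97M-V/def2-TZVP gives 28.0 kcal/mol.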